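`Cl[C:9]1=[CH:10][C@@H:7]2[CH:3]=[CH:11][C@H:6]1[CH2:2][CH2:5]2>>Cl[c:9]1[cH:10][cH:7][cH:3][cH:11][cH:6]1.[CH2:2]=[CH2:5]`

`N#Cc1ccc([C:9]2=[CH:10][C@@H:7]3[CH:3]=[CH:11][C@H:6]2[CH2:2][CH2:5]3)cc1>>N#Cc1ccc(-[c:9]2[cH:10][cH:7][cH:3][cH:11][cH:6]2)cc1.[CH2:2]=[CH2:5]`

Taken from left to right as drawn, each of the two reactions is a retro-Diels-Alder loss of an alkene from a bicyclooctadiene to an arene.

The single change between the two structures is the group on C9: a chlorine atom in the chloro member, a 4-cyanophenyl group in the 4-cyanophenyl member. On the left-hand side of each reaction stands one molecule, a bicyclic diene whose six-membered ring runs C9, C10, C7, C3, C11, C6, with the double bonds C10-C9 and C11-C3. The bridgehead atoms C6 and C7 are linked through the two-carbon bridge C2-C5. On the right-hand side stand two molecules: ethene, made of C2 and C5, and an arene built from the six ring carbons. That arene is chlorobenzene in the chloro member and a biaryl with the cyano group on its outer ring in the 4-cyanophenyl member. In both reactions the bonds C7-C5 and C6-C2 are gone, and C2-C5 rises to a double bond. The ring bonds C7-C10, C7-C3, C9-C6 and C6-C11, single on the left-hand side, gain double-bond character in the arene, where C10-C9 and C11-C3 are ring bonds of the same kind. The changed group stands on C9, next to C6, whose bond to C2 breaks; C7, whose bond to C5 breaks, is two bonds from C9. On the right-hand side the group is a substituent of the arene at C9, and ethene carries none.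

Lower means further towards the negative; at 1.0 kcal/mol or less apart, two reaction energies are too close to call; the structures of reactants and products were optimised once, at B3LYP-D3(BJ)/def2-SVP, and both levels use them; one definition serves both members: right-hand side less left-hand side, taken between the separate, relaxed molecules of the two sides; the reaction energies compared are electronic ones, for the gas phase.

For the reaction energy at B3LYP-D3(BJ)/def2-SVP the calculation returns -2.6 kcal/mol for the chloro member and -1.5 kcal/mol for the 4-cyanophenyl member; the two differ by 1.1 kcal/mol, with the chloro member the lower.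

The chloro member has a reaction energy of 1.1 kcal/mol at ωB97M-V/def2-TZVP, the 4-cyanophenyl member one of 1.8 kcal/mol; the two differ by 0.7 kcal/mol: too close to call.

The 4-cyanophenyl member's reaction energy less the chloro member's equals the energy of an exchange on paper, in which the 4-cyanophenyl member's reaction runs forwards and the chloro member's backwards.

The step from B3LYP-D3(BJ)/def2-SVP to ωB97M-V/def2-TZVP changes the reaction energy of the chloro member by +3.7 kcal/mol and that of the 4-cyanophenyl member by +3.3 kcal/mol; the difference reads +1.1 kcal/mol at B3LYP-D3(BJ)/def2-SVP and +0.7 kcal/mol at ωB97M-V/def2-TZVP and so changes by 0.4 kcal/mol.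

For this class the count runs over 130 pairs, which draw on 110 reactions: a pair's difference changes by a median of 0.3 kcal/mol, against 4.4 kcal/mol for a reaction energy alone, both as sizes; in eight pairs out of ten the change is 0.8 kcal/mol or less; 70 pairs can be ranked at B3LYP-D3(BJ)/def2-SVP, and at ωB97M-V/def2-TZVP the ranking is unchanged in 57, reversed in none and lost, as too close, in 13; this pair was itself counted for the class.

For a pair of the class that was not counted, estimate the difference at ωB97M-V/def2-TZVP by the one at B3LYP-D3(BJ)/def2-SVP; eight times out of ten the two lie within 0.8 kcal/mol; the ranking is kept in 57 of 70 ranked pairs; a difference changes by 0.3 kcal/mol in the median, a reaction energy on its own shifts by 4.4 kcal/mol: at least twice as much; agreement between the two settings is counted; the accuracy of either level is a separate matter.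

This pair: a change of 0.4 kcal/mol in the difference, within the 0.8 kcal/mol that covers eight pairs in ten; and a ranking is possible at B3LYP-D3(BJ)/def2-SVP (the chloro member lower) but not at ωB97M-V/def2-TZVP.

How often such an estimate holds was counted on some computed cases of the class; for further cases it may hold less often.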